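`CN(C)C(=O)C(C)(C)[C:5]#[CH:4].C[S:2][OH:6]`

Which bonds change in this step, and how far have they come at the transition state?

The bonds to watch are C4-H6, C5-S2 and O6-H6, and all three can be read off the reaction as drawn: `CN(C)C(=O)C(C)(C)[C:5]#[CH:4].C[S:2][OH:6]>>CN(C)C(=O)C(C)(C)[C:5](=[CH2:4])[S@@:2](C)=[O:6]`. Two bonds form, C4-H6 and C5-S2, and one breaks, O6-H6.

Go through the two partners on the left. The alkyne `CN(C)C(=O)C(C)(C)[C:5]#[CH:4]` has its triple bond between C4 and C5. C4 is the terminal carbon and bears one hydrogen. C5 is attached to a carbon with two methyl groups, and that same carbon carries the dimethylamide group. The sulfenic acid `C[S:2][OH:6]` has S2 bonded to a methyl group and to O6, and O6 bears H6.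

On the right, all of this is one molecule, `CN(C)C(=O)C(C)(C)[C:5](=[CH2:4])[S@@:2](C)=[O:6]`. H6 has changed its partner: it starts on O6 and ends on C4, which is a methylene end as drawn. S2 stands on C5 and keeps its methyl group and O6, and the S2-O6 bond goes from single to double as drawn. Both new bonds, C4-H6 and C5-S2, end on the two carbons of the former triple bond, and C4 and C5 are drawn with a double bond between them. The dimethylamide group is drawn alike on both sides.

As drawn, from left to right, this step is a syn addition of a sulfenic acid to an alkyne over five centres, giving the vinyl sulfoxide.

Now follow the path from the reactant end. Unless something else is named, barriers are counted from the complex of the two partners and given in electronic energy, in the gas phase, at B3LYP-D3(BJ)/def2-SVP. By bond order is meant the Wiberg bond order in the IAO basis, by charge the IAO charge. The path runs in one stage.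

Look at H6 between its two partners O6 and C4, and at S2 and C5. 50% of the way along the stretch of the path in which the bonds change, the electronic energy at B3LYP-D3(BJ)/def2-SVP in the gas phase lies 13.8 kcal/mol above the complex of the two partners; C4-H6 measures 1.54 Å (bond order 0.27), C5-S2 measures 2.41 Å (0.33), O6-H6 measures 1.08 Å (0.60).

Where does the transition state lie? The transition state lies at 54% of the stretch of the path in which the bonds change. Up to the transition state, the calculation gives a 14.1 kcal/mol barrier at B3LYP-D3(BJ)/def2-SVP in the gas phase, in electronic energy, above the complex of the two partners. Right beside it stands a 17.4 kcal/mol barrier at ωB97M-V/def2-TZVP//B3LYP-D3(BJ)/def2-SVP in the gas phase, in electronic energy, above the complex of the two partners.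

Is this transition state early, central or late? Early or late is judged here by the bond orders: on average the three forming and breaking bonds have come 40% of their way at the transition state (early under 40%, late over 60%), which makes it central; the place on the way, in per cent of the stretch, is a second measure.

And do the bonds change together or one after the other? Along the path O6-H6 and C4-H6 change together. Bond by bond, C4-H6 has made half of its change by 57% of the stretch of the path in which the bonds change, C5-S2 has made half of its change by 56% of that stretch, and O6-H6 has made half of its change by 57% of that stretch.

At the transition state, how do O6-H6 and C4-H6 stand against each other? At the transition state, O6-H6 and C4-H6 are about equally far along.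

Go on past the transition state and look again at H6, still between O6 and C4, and at S2 on C5. 99% of the way along the stretch of the path in which the bonds change, the electronic energy at B3LYP-D3(BJ)/def2-SVP in the gas phase lies 10.8 kcal/mol below the complex of the two partners; C4-H6 measures 1.10 Å (bond order 0.89), C5-S2 measures 2.02 Å (0.75), O6-H6 measures 1.97 Å (0.05). The point at 99% of that stretch is not the path's end: its energy stands 5.8 kcal/mol above the minimum at the product end of the path. For the whole step, the result is a -16.6 kcal/mol reaction energy at B3LYP-D3(BJ)/def2-SVP in the gas phase, in electronic energy, between the minima at the two ends of the path.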